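The forecaster had the structures and the two bonds that change, and it had no number of the calculation. The reaction as drawn is `O[C@H]1[C@@H](n2c(nc3c2[n:1]cnc3N)C)O[C@H](CO)[C@H]1O.C(=C)[CH2:9][Br:7]>>OC[C@H]1O[C@@H]([C@H](O)[C@@H]1O)n1c(C)nc2c1[n+:1](cnc2N)[CH2:9]C=C.[Br-:7]`. In kind, the step is an SN2 attack on an alkyl halide by a pyridine-type nitrogen. The substrate has a six-membered ring fused to a five-membered ring. The six-membered ring holds N1 and bears the amino group, and the five-membered ring bears the methyl group and, on a ring nitrogen, the sugar. In the allyl bromide, C9 is the methylene carbon, bonded to Br7 and to the vinyl group. N1-C9 forms and C9-Br7 breaks. In the product N1 bears a positive formal charge, and Br7 is bromide.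

From these structures the forecaster reasoned that two neutral molecules would become an ion pair. It argued that only the attraction within that pair and nearby groups able to hold bromide would stabilise the separated charge. The forecaster thought that the amino group would push electron density through the ring and make N1 a good nucleophile. It expected the large bicyclic system to help carry the developing positive charge. The forecaster judged that the ribose would add some cost near N1. It expected hydroxyl groups of the sugar to offset part of that cost by reaching the departing bromide. The vinyl group should stabilise the transition state at the allylic carbon, and bromide should be a good leaving group. The forecaster concluded that the barrier should lie somewhat below that of a simple alkyl halide with an amine. It pictured a late transition state. It expected a long carbon-bromine bond there and a fairly short N1-C9.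

The energies and structures come from a neural network potential named OrbMol v2. Throughout, gas-phase electronic energy is meant, measured from the isolated molecules, unless said otherwise. For the step as drawn the computation returns a barrier of 18.4 kcal/mol. The blind forecast of 21.0 kcal/mol for the barrier lay 2.6 kcal/mol too high. The path was followed from a single initial conformer.

Now the bond that forms. The new bond appears in two pictures, with N1-C9 at 1.48 Å at the end of the path and N1-C9 measuring 2.05 Å at the saddle point. The forecast of 2.02 Å for N1-C9 came out 0.03 Å too short. Charges and Wiberg bond orders come from GFN2-xTB. The new bond carries an N1-C9 bond order of 0.33 in the transition structure. The bond to bromine shows a C9-Br7 length of 1.97 Å at the start of the path. The other picture has a C9-Br7 bond order of 0.42 at the transition state beside a C9-Br7 length of 2.61 Å at the saddle point. The forecast of 2.52 Å for C9-Br7 turned out 0.09 Å too short. The potential imitates ωB97M-V with def2-TZVPD.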